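What does it mean when someone quotes the barrier of this step?

Look at the drawing first: `C[Se@:7](=[O:6])[C:1]1(C)CC[CH2:2]1>>C[Se:7][OH:6].C[C:1]1=[CH:2]CC1`. C1 carries a methyl group and the selenium atom Se7. Se7 carries a second methyl group and the oxygen O6. C2, the ring neighbour of C1, carries H2. The ring has four carbon atoms on both sides of the arrow. Reading across, H2-O6 forms, H2-C2 and C1-Se7 break, Se7-O6 drops to a single bond, and C2-C1 rises to a double bond.

As drawn, from left to right, this step is a selenoxide syn elimination.

Before any energy, think about what the structures suggest. The forecaster reasoned that O6 would be strongly basic toward H2 and that the C1-Se7 bond would be weak. The forecaster thought that a tertiary C1 would help. It reasoned that the ring would work against this, and that a double bond inside it would cost energy. It judged that these costs would lift the barrier above that of an open-chain selenoxide. On the reaction energy the forecaster reasoned that the strong H2-O6 bond would compensate for the lost bonds. It thought that the ring would pull the balance back toward neutral. It concluded that the step would still release energy.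

Now we need a convention. Unless something else is named, an energy here is an electronic energy at ωB97M-V/def2-TZVP on geometries from B3LYP-D3(BJ)/def2-SVP in the gas phase and a barrier is counted from the reactant at its lowest located minimum. The calculation gives this step a 29.2 kcal/mol barrier at ωB97M-V/def2-TZVP//B3LYP-D3(BJ)/def2-SVP in the gas phase, in electronic energy, above the reactant at its lowest located minimum. The blind forecast of 22.0 kcal/mol for the barrier in electronic energy above the reactant at its lowest located minimum at ωB97M-V/def2-TZVP//B3LYP-D3(BJ)/def2-SVP in the gas phase was 7.2 kcal/mol too low.

So that is one number, and your question starts here. The first thing to ask is where the count begins. The path has a minimum of its own at its reactant end, and from there the step shows a 28.3 kcal/mol barrier at ωB97M-V/def2-TZVP//B3LYP-D3(BJ)/def2-SVP in the gas phase, in electronic energy, above the minimum at the reactant end of the path.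

The second thing to ask is which method does the counting. Keeping the structures of the saddle point and of the minima on both sides as B3LYP-D3(BJ)/def2-SVP gave them, the barrier in electronic energy above the reactant at its lowest located minimum in the gas phase is 20.8 kcal/mol at B3LYP-D3(BJ)/def2-SVP, 22.3 kcal/mol at B3LYP/6-31G(d), 23.4 kcal/mol at B3LYP-D3(BJ)/6-31G(d), 23.8 kcal/mol at B3LYP-D3(BJ)/def2-TZVP and 29.2 kcal/mol at ωB97M-V/def2-TZVP. You can also read these values as shifts, one at a time. With B3LYP-D3(BJ)/def2-SVP as the reference, B3LYP/6-31G(d)//B3LYP-D3(BJ)/def2-SVP gives a barrier, counted from the reactant at its lowest located minimum, that is 1.5 kcal/mol higher, in electronic energy in the gas phase. Next, with B3LYP-D3(BJ)/def2-SVP as the reference, B3LYP-D3(BJ)/6-31G(d)//B3LYP-D3(BJ)/def2-SVP gives a barrier, counted from the reactant at its lowest located minimum, that is 2.6 kcal/mol higher, in electronic energy in the gas phase. Then, with B3LYP-D3(BJ)/def2-SVP as the reference, B3LYP-D3(BJ)/def2-TZVP//B3LYP-D3(BJ)/def2-SVP gives a barrier, counted from the reactant at its lowest located minimum, that is 3.0 kcal/mol higher, in electronic energy in the gas phase.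

The third thing to ask is what surrounds the molecule, and here there are two solvents with two continuum models each. For the first solvent, at B3LYP-D3(BJ)/def2-SVP, in electronic energy, a conductor-like polarizable continuum model of acetonitrile in place of the gas phase raises the barrier, counted from the reactant at its lowest located minimum, by 2.6 kcal/mol, and at B3LYP-D3(BJ)/def2-SVP, in electronic energy, the SMD (solvation model based on density) continuum model of acetonitrile in place of the gas phase raises the barrier, counted from the reactant at its lowest located minimum, by 2.1 kcal/mol. For the second, at B3LYP-D3(BJ)/def2-SVP, in electronic energy, a conductor-like polarizable continuum model of toluene in place of the gas phase raises the barrier, counted from the reactant at its lowest located minimum, by 1.4 kcal/mol, and at B3LYP-D3(BJ)/def2-SVP, in electronic energy, the SMD (solvation model based on density) continuum model of toluene in place of the gas phase moves the barrier, counted from the reactant at its lowest located minimum, by 0.8 kcal/mol: the two values count as about the same.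

That leaves the place where the step leads. The step ends with a -0.7 kcal/mol reaction energy at ωB97M-V/def2-TZVP//B3LYP-D3(BJ)/def2-SVP in the gas phase, in electronic energy, between the minima at the two ends of the path. The path also shows a -3.3 kcal/mol reaction energy at B3LYP-D3(BJ)/def2-SVP in the gas phase, in electronic energy, between the minima at the two ends of the path. The two sides have a 6.3 kcal/mol reaction energy at ωB97M-V/def2-TZVP//B3LYP-D3(BJ)/def2-SVP in the gas phase, in electronic energy, between the separate, relaxed molecules of the two sides. The blind forecast of -4.0 kcal/mol for the reaction energy in electronic energy between the separate, relaxed molecules of the two sides at ωB97M-V/def2-TZVP//B3LYP-D3(BJ)/def2-SVP in the gas phase was 10.3 kcal/mol too low.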